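`C=C(C)[C:4]1([C:8](=C)C)[O:3][CH:6]1N`

Ring of the reacting atoms at the saddle point, four of them, C4, C8, C6 and O3, in this step: `C=C(C)[C:4]1([C:8](=C)C)[O:3][CH:6]1N>>C=C(C)[C:4](=[O:3])[CH:6](N)[C:8](=C)C`. The steps classed with this one are steps that start from one molecule, taken from two public data sets and computed anew; they share one pattern of bonds with it: a carbon-carbon bond forms, a carbon-carbon bond breaks, a carbon-oxygen bond breaks and a carbon-oxygen single bond becomes a double bond. The class takes in which changing bonds share an atom and leaves out all else in a structure; in size the members go up to 10 non-hydrogen atoms.

Start with the reactant as drawn. It is an epoxide, a three-membered ring of O3, C4 and C6, and no atom on either side of the reaction carries a formal charge. C4 has no hydrogen. Its two bonds outside the ring go to two isopropenyl groups. C8 is the substituted alkene carbon of one of these groups, and it carries a methyl group and a double bond to a methylene end. C6 is the other ring carbon. It bears one hydrogen and an amino group, with the nitrogen bonded directly to the ring.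

Now the bonds, all within the same step. C4-C8 breaks, and the isopropenyl group that holds C8 is no longer attached to C4. C6-C8 forms, and that group is now attached to C6. C6-O3 breaks, so the epoxide ring opens. C4-O3 rises to a double bond.

What is new in the product is an open chain with a ketone. C4 is now the carbonyl carbon: it bears O3 by a double bond, the remaining isopropenyl group and C6. C6 now bears C8 beside its amino group and its hydrogen.

One level throughout, B3LYP-D3(BJ)/def2-SVP, gas phase, geometries and harmonic frequencies included; in this class one molecule passes through the saddle point; each barrier is taken from the minimum at the reactant end of the path. To the electronic barrier is added the change in zero-point energy, the energy that a molecule's vibrations keep even at absolute zero. This step's barrier goes from 40.6 kcal/mol in electronic energy to 38.4 kcal/mol with zero-point energy: by -2.2 kcal/mol. Counted over 101 of the class's steps, the correction has a median of -3.2 kcal/mol; the middle four fifths reach from -4.4 kcal/mol to -2.2 kcal/mol; the step told here lies at the upper end of that range. A margin of 1.2 kcal/mol around the electronic barrier less 3.2 kcal/mol took in at least four in five of these steps: keep it for a further step. On this step the rule predicts 37.4 kcal/mol, the calculation finds 38.4 kcal/mol, 1.0 kcal/mol away, inside the margin.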